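`[CH:2]1=[CH:4][CH2:3][S:9][CH:8]=[CH:5]1>>[CH:2](/[CH:4]=[CH2:3])=[CH:5]/[CH:8]=[S:9]`

`c1ccc(O[C:2]2=[CH:4][CH2:3][S:9][CH:8]=[CH:5]2)cc1>>c1ccc(O/[C:2](=[CH:5]/[CH:8]=[S:9])[CH:4]=[CH2:3])cc1`

Read from left to right, both reactions drawn here are of one class: each is a six-electron ring opening of a 2H-thiopyran, in which the bond from sulfur to the saturated ring carbon breaks, to an open-chain thiocarbonyl compound with a cis middle double bond.

Both reactions share one ring skeleton and one bond change. Each reactant is a six-membered ring of five carbons and one sulfur. Going round the ring from sulfur, the atoms are S9, C3, C4, C2, C5 and C8, and S9-C8 closes the ring. C3 is the saturated ring carbon, a methylene group between S9 and C4, and the two ring double bonds are C4-C2 and C5-C8. One bond breaks, S9-C3, and none forms. The ring opens there. C4-C2 and C5-C8 each drop to a single bond, while C3-C4, C2-C5 and S9-C8 each rise to a double bond. The hydrogen member carries a hydrogen on C2, and the phenoxy member carries a phenoxy group there, bonded through its oxygen. This is the one change between the two. C2 is neither end of S9-C3 and is bonded to neither end: C4 stands between C2 and C3, and C5 and C8 stand between C2 and S9. C2 does belong to C4-C2 and C2-C5. Each product is an open chain with a vinyl end, C3-C4, and a thiocarbonyl end, C8-S9, joined through C2-C5. In the product of the phenoxy member, the phenoxy group remains on C2.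

The level B3LYP-D3(BJ)/def2-SVP and the gas phase apply to every barrier here; a barrier means, for both members, the height above the reactant at its lowest located minimum; both kinds of energy rest on the geometries computed at B3LYP-D3(BJ)/def2-SVP, and the harmonic frequencies are computed there too; no lower barrier is named where the two lie within 1.0 kcal/mol; zero-point-corrected means that the zero-point energy of the harmonic vibrations is added to the electronic energy. In electronic energy, the hydrogen member has a barrier of 24.1 kcal/mol and the phenoxy member one of 20.5 kcal/mol, a gap of 3.6 kcal/mol with the phenoxy member as the lower. The hydrogen member's barrier stands at 22.8 kcal/mol and the phenoxy member's at 19.2 kcal/mol in the zero-point-corrected energy, a gap of 3.6 kcal/mol with the phenoxy member as the lower. Between electronic energy and the zero-point-corrected energy the two barriers move by -1.3 kcal/mol (the hydrogen member) and -1.3 kcal/mol (the phenoxy member); the gap, the phenoxy member's barrier less the hydrogen member's, stays at -3.6 kcal/mol: unchanged to the tenth. Among 263 counted pairs that 242 reactions of the class form, barriers move by 1.3 kcal/mol in the median, gaps by 0.1 kcal/mol, each taken without its sign; in eight of ten pairs the gap moves by 0.2 kcal/mol at most; 160 of the pairs have a gap that is called in electronic energy: in the zero-point-corrected energy the order is kept in 158 of these, turned round in none and too close to call in 2; this pair is one of those counted. As for a further pair of this class, what the gap is in electronic energy serves as the estimate in the zero-point-corrected energy, and eight of ten stay within 0.2 kcal/mol of that; the barriers themselves move at least twice as far: 1.3 kcal/mol in the median against 0.1 kcal/mol; what is counted is what the change of the kind of energy does to a pair's gap, not the error of the harmonic treatment. For this pair the gap's move is 0.0 kcal/mol: within the 0.2 kcal/mol that covers eight cases of ten; the phenoxy member has the lower barrier in electronic energy and in the zero-point-corrected energy alike: the order holds.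

How often such an estimate holds was counted on some computed cases of the class; for further cases it may hold less often.

With the geometries unchanged, a better level, ωB97M-V/def2-TZVP, gives electronic barriers of 31.9 kcal/mol for the hydrogen member and 28.5 kcal/mol for the phenoxy member.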